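How far along its path does the saddle point of this step lie, and where does that place it among the steps of its class?

As drawn, the reactant `CCCc1cc[n:6][c:1]([N:4]=[N+:7]=[N-:5])c1` bears an azido group on C1, a carbon of a pyridine ring, and the ring nitrogen N6 is bonded directly to C1. The product is `CCCc1cc[n:6]2[c:1](c1)[n:4][n:7][n:5]2`. The step drawn here, read from left to right, is an azide-tetrazole ring closure.

The azido group is a chain of three nitrogens. N4 is bonded to C1, N7 is the central atom with a formal positive charge, and N5 is the terminal atom with a formal negative charge. C1-N4 is drawn as a single bond in the reactant, and N7-N5 as a double bond. N5 has N7 as its one neighbour. N6 carries no substituent: its ring neighbours are C1 and a ring carbon that bears hydrogen. C1 has three neighbours: N6, N4 and a ring carbon that bears hydrogen. Going round the ring from C1 and away from N6, that carbon comes next, and then the carbon that bears the propyl group. The propyl group therefore stands on none of the reacting atoms and on no direct neighbour of one.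

This is the rearrangement of one molecule, with one reactant, one product and no partner. One bond forms, N6-N5, and it joins the terminal atom of the azido group to the ring nitrogen. No bond breaks: every pair of atoms bonded in the reactant is still bonded in the product. C1-N4 and N7-N5 both stay in place and become bonds of the new ring. The product has two rings that share one bond, a six-membered ring and a five-membered ring. The six-membered ring is the one of the reactant, with the propyl group in its place. The new ring holds N6, C1, N4, N7 and N5, which makes four nitrogens and one carbon. As drawn, the product has no atom with a formal charge. The bond to follow along the path is N6-N5.

Counted from the minimum at the reactant end of the path, the energies are electronic, at B3LYP-D3(BJ)/def2-SVP in the gas phase; how far a bond has come is measured by the share made of its change in Wiberg bond order from end to end of the path. 20.3 kcal/mol up to the saddle point, +1.0 kcal/mol from end to end of the path. The saddle point has N6-N5 at 1.99 Å (bond order 0.44). 36%: so far the forming bond has come at the saddle point; over 382 steps of the class, computed alike, the median is 36%, and the middle eight tenths run from 23% to 39%: this step lies inside that span. These steps split at their median reaction energy, +0.9 kcal/mol: the half with the lower reaction energies has its saddle points at a median of 25%, the other half at 38%: in this class the bonds have come less far at the saddle points of the steps with the lower reaction energies; this step is of the half with the higher reaction energies. Beside two other classes computed alike, from the most downhill on, each with its median reaction energy and the median of how far the bonds have come at its saddle points: a 1,3-dipolar cycloaddition of a sulfine (a thiocarbonyl oxide) to an alkyne, 405 steps: -57.5 kcal/mol, 30%; a hetero-Diels-Alder reaction of a heterodiene with an alkene, 165 steps: -29.0 kcal/mol, 35%; this step's class, 382 steps: +0.9 kcal/mol, 36%. Within 13 points of the median of this step's class: there lie eight of ten or more of its steps, and so much a next step of the class has to allow for; less far the lower that next step's reaction energy. On the same geometries the more reliable ωB97M-V/def2-TZVP gives this step a reaction energy of -4.7 kcal/mol. In electronic energy the step is therefore downhill, not uphill. At ωB97M-V/def2-TZVP the median reaction energy for this step's class would be about -5 kcal/mol in place of +0.9 kcal/mol, so over half of the steps counted for it are downhill, not uphill. At ωB97M-V/def2-TZVP the median reaction energy for the 1,3-dipolar cycloaddition of a sulfine to an alkyne would be about -50 kcal/mol in place of -57.5 kcal/mol.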